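`[O:2]=[C:1]([C@:4](C)(C(F)(F)F)O)[N:3]1[CH2:5][C@H](N(c2nccc([N+]([O-])=O)c2)C[CH2:6]1)C`

The part that moves is the amide link C1-N3, where a ring nitrogen of a piperazine meets a carbonyl carbon. Here is the whole molecule.

`[O:2]=[C:1]([C@:4](C)(C(F)(F)F)O)[N:3]1[CH2:5][C@H](N(c2nccc([N+]([O-])=O)c2)C[CH2:6]1)C`

No bond forms or breaks: this is a turn around the bond from carbon to nitrogen in a tertiary amide. The carbonyl carbon C1 is bonded to O2, to N3 and to C4, a quaternary carbon carrying a methyl, a hydroxyl and a trifluoromethyl group. Both energies and geometries stem from a neural network potential named OrbMol v2. On the ring, C5 and C6 are the two carbons bonded to N3, and the far ring nitrogen carries a nitropyridyl ring.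

The forecaster worked blind, with the drawing, the type of step and a note on the start, and no number. It began from an ordinary dialkyl amide in the gas phase and then weighed what this acyl group changed. The trifluoromethyl group, it reasoned, pulled electrons from the carbonyl, strengthened donation from N3 and added a little to the barrier. The bulk at C4 counted for more: at the start C4 pressed against whichever of C5 or C6 lay opposite the oxygen side, and turning relieved much of that strain. The hydroxyl group helped too, it judged, since at the transition state a pyramidal N3 offered a lone pair that the hydroxyl hydrogen could reach. It set aside the nitropyridyl group as too remote and the methyl beside C5 as held away from the acyl group by the ring. It committed to a barrier under the ordinary amide figure, and to an axis that lengthened as resonance was lost and N3 pyramidalised.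

Now the calculation. The zero is the first minimum, in gas-phase electronic energy. The path crosses a saddle point 14.9 kcal/mol above the start. The path began from a single starting conformer. On the barrier the forecaster offered 12.5 kcal/mol, which is 2.4 kcal/mol too low. The end minus the start is 0.1 kcal/mol, too little to call one the lower. At the start C5 stands on the side of O2, and at the end C6 does.

Two torsions track the turn, one through each ring carbon. The torsion O2-C1-N3-C5 passes from about -5° at the start to 64° in the transition state and to about -175° at the end, and the torsion O2-C1-N3-C6 runs from about -165° through -65° at the saddle to about 5°. At the saddle point both groups on N3 lean toward O2, one on each face of the carbonyl plane.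

Then the bond lengths and the angles. C1-N3 moves from 1.35 Å at the start to 1.42 Å in the transition state and to 1.35 Å at the end. The guess for the axis at the transition state, 1.44 Å, turned out 0.02 Å too long. The angle sum at N3 reads about 340° at the transition state, against 357° at the start and 360° at the end. Just one of the two paths over the top was followed. C1-C4 passes from 1.57 Å at the start to 1.54 Å in the transition structure and to 1.56 Å at the end, and C1-O2 comes to 1.20 Å in the transition state, against 1.23 Å at the start and 1.22 Å at the end.

One last note for the margin, on where these numbers come from. OrbMol v2 imitates ωB97M-V/def2-TZVPD.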